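I begin with the drawings. The methoxymethyl member is drawn as `COC[C@H:8](C)[OH:5].CC/[CH:2]=[N:3]/C>>COC[C:8](C)=[O:5].CC[CH2:2][NH:3]C`. The 3-furyl member is drawn as `C[C@H:8](c1ccoc1)[OH:5].CC/[CH:2]=[N:3]/C>>C[C:8](c1ccoc1)=[O:5].CC[CH2:2][NH:3]C`. I read the groups first. C8 carries a methyl group, a hydroxyl oxygen O5 and H8 in both members. Its remaining group is the one change: methoxymethyl in one member, 3-furyl in the other. The imine partner is the same in both. C8 is itself a reacting atom, so the change sits right on the reaction centre. I commit to the bonds. H8-C8 breaks and O5-H5 breaks. H8-C2 forms and H5-N3 forms. C8-O5 rises to a double bond, and C2-N3 drops to a single bond.

What should the group do? The forecaster reasoned that C8 would lose electron density as H8 departs. It reasoned that the 3-furyl ring would feed electron density into C8 and conjugate with the forming carbonyl. It thought the ether oxygen of the methoxymethyl group would pull electron density away from C8. The forecaster also expected that alcohol to give up an internal contact between its hydroxyl and its ether oxygen. The forecaster expected the 3-furyl member to have the lower barrier; it expected a clear margin too.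

Now the energies: here the level is ωB97M-V/def2-TZVP//B3LYP-D3(BJ)/def2-SVP in the gas phase, energies are told in electronic energy and a barrier is measured from the separated molecules, save where something else is named. The blind forecast that the 3-furyl member would have the lower barrier holds: the barrier in electronic energy above the separated molecules at ωB97M-V/def2-TZVP//B3LYP-D3(BJ)/def2-SVP in the gas phase for the 3-furyl member, 27.7 kcal/mol, is lower than that for the methoxymethyl member, 30.6 kcal/mol. On the size of the gap, the blind forecast of 2.5 kcal/mol for the gap by which the 3-furyl member would lie below the other, both barriers taken in electronic energy above the separated molecules at ωB97M-V/def2-TZVP//B3LYP-D3(BJ)/def2-SVP in the gas phase, came out 0.4 kcal/mol too small, which counts as a hit. I take one difference forward: in the calculation, the barrier in electronic energy above the separated molecules at ωB97M-V/def2-TZVP//B3LYP-D3(BJ)/def2-SVP in the gas phase of the methoxymethyl member lies 2.9 kcal/mol above that of the 3-furyl member.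

Next I open up the two transition states, and I fix my terms: the charges are IAO charges and the bond orders are of Wiberg's kind, in the IAO basis, at B3LYP-D3(BJ)/def2-SVP. The transition state is central in both members. I check lengths and charges on the reacting atoms: the two members are about the same in the H8-C2 distance, the H5-N3 distance, the H8-C8 distance, the O5-H5 distance, the charge on H8, the charge on C8, the charge on O5, the charge on H5, the charge on C2 and the charge on N3, all at the transition state.

I start at C8, where the group sits. How does H8 stand between C8 and C2? At the transition state of the 3-furyl member, H8-C8 and H8-C2 are about equally far along. At the transition state of the methoxymethyl member, H8-C8 and H8-C2 are about equally far along.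

I move to O5, the other atom that gives something up. How does O5-H5 stand against H8-C8? At the transition state of the 3-furyl member, H8-C8 is less advanced than O5-H5. In the methoxymethyl member, at the transition state of the methoxymethyl member, H8-C8 is less advanced than O5-H5.

Now H5 itself, between O5 and N3. O5-H5 and H5-N3 are about equally far along at the transition state of the 3-furyl member. O5-H5 and H5-N3 are about equally far along at the transition state of the methoxymethyl member.

Where does the step end? The reaction energy in electronic energy between the separate, relaxed molecules of the two sides at ωB97M-V/def2-TZVP//B3LYP-D3(BJ)/def2-SVP in the gas phase for the methoxymethyl member, -3.5 kcal/mol, is higher than that for the 3-furyl member, -9.5 kcal/mol.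

I finish with the barriers at the geometry's own method: the barrier in electronic energy above the separated molecules at B3LYP-D3(BJ)/def2-SVP in the gas phase for the 3-furyl member, 17.6 kcal/mol, is lower than that for the methoxymethyl member, 20.6 kcal/mol.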